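`CC(=O)c1cc[n:6][c:3]([N:1]=[N+:4]=[N-:8])c1`

Which bonds among N6, N8, N4, N1 and C3 have to be made or broken in `CC(=O)c1cc[n:6][c:3]([N:1]=[N+:4]=[N-:8])c1>>CC(=O)c1cc[n:6]2[c:3](c1)[n:1][n:4][n:8]2`?

As drawn, from left to right, this step is an azide-tetrazole ring closure.

One bond has to be made: N6-N8 forms. None breaks as drawn. N4-N8 is present on both sides of the arrow, and C3-N1 gains double-bond character.

What is the reactant? It is a six-membered pyridine ring with two substituents. Its ring nitrogen is N6, which carries no formal charge and has two ring neighbours: C3 and an unlabelled ring carbon bearing hydrogen. C3 carries the azide group through N1. Along that chain, N1 is bonded to C3 and N4, N4 carries the formal positive charge, and N8 at the end carries the formal negative charge and is bonded to N4 alone. The acetyl group stands on the ring carbon opposite N6, and one ring carbon bearing hydrogen lies between it and C3. Its atoms carry no label in the reaction as drawn.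

Which atoms have to meet? They are N8, at the end of the chain, and N6, the ring nitrogen bonded to C3. The chain is attached at C3, so N6-N8 closes a ring.

What is new in the product? It has a five-membered ring of four nitrogens and one carbon, which shares one edge with the six-membered ring. That edge runs between C3 and N6. N6 now bears three ring bonds, N8 has N4 and N6 as its neighbours, and neither atom carries a formal charge.

Barriers from the reactant at its lowest located minimum, in electronic energy, in the gas phase, on geometries optimised at B3LYP-D3(BJ)/def2-SVP.

From B3LYP/def2-SVP to B3LYP-D3(BJ)/def2-SVP this step's barrier goes from 21.2 kcal/mol to 20.6 kcal/mol: by -0.6 kcal/mol.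

For that change the class's median is -0.6 kcal/mol over 355 steps computed alike; eight of ten lie between -1.0 kcal/mol and -0.5 kcal/mol; this step lies inside that span.

Add the class's median to a barrier at B3LYP/def2-SVP: in eight of ten or more of these steps the sum lay within 0.4 kcal/mol of the barrier at B3LYP-D3(BJ)/def2-SVP; on a next step of the class allow for as much.

Tried on this step: 20.6 kcal/mol expected, 20.6 kcal/mol found at B3LYP-D3(BJ)/def2-SVP: off by 0.0 kcal/mol, inside the allowance.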